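`C[n:5]1[nH:8][c:3](C)[c:4]1O`

Student: From the drawing alone, how high is the barrier for opening this ring at N5-N8, and what does the saddle point look like?

A good question to try on somebody who has no numbers. The forecaster could see the two drawn structures, the reactant `C[n:5]1[nH:8][c:3](C)[c:4]1O` and the product `[H]/[N:8]=[C:3](C)\[C:4](O)=[N:5]/C`, and the bonds that change. It could see no energy, no length and no bond order from the calculation.

Read the drawings yourself. In the reactant N5, N8, C3 and C4 make a ring of four atoms. N5 bears a methyl group, N8 a hydrogen, C3 a methyl group and C4 a hydroxy group. In the product the ring is open. N5-N8 breaks, and it is the only bond that does. C4-N5 rises to a double bond, C3-N8 rises to a double bond, and C4-C3 drops to a single bond.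

Now the reasoning. The forecaster reasoned that a single bond between two nitrogens should be weak, since each nitrogen carries a lone pair and the two pairs would repel each other inside the small ring. It thought that the hydroxy and methyl groups would give some support to the growing carbon-nitrogen double bonds. The forecaster argued that a weak bond and the carbon-carbon π bond would be traded for two strong double bonds, so that the opening should release a great deal of energy. The forecaster inferred that the transition state should look like the reactant, with the nitrogen-nitrogen distance expected to be only moderately stretched. The barrier was expected to lie below that of an all-carbon ring of the same kind.

The saddle point and the energies are the RGD1 data set's: electronic energies at B3LYP-D3/TZVP in the gas phase, each side as the set optimised it. The set assigned the saddle point to this reaction with a trained classifier and reports no path followed from it at a DFT level. Bond orders (Wiberg, IAO basis) and IAO charges are ours, at B3LYP-D3(BJ)/def2-SVP on the set's geometries. The set lists the step the other way round, so the barrier at the set's level is counted from the set's energies of the saddle point and of the side told here as the reactant.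

Begin with the geometry of the breaking bond. The optimised saddle point has N5-N8 at 1.94 Å at the transition state, and the forecast of 1.95 Å for N5-N8 came out 0.01 Å too long, which counts as a hit. The electron count on that bond comes next: there is an N5-N8 bond order of 0.66. The other three bonds of the ring of four reacting atoms show a C4-N5 bond order of 1.28, a C3-N8 bond order of 1.23 and a C4-C3 bond order of 1.47.

How far has the breaking bond come? N5-N8 has made 35% of its change in bond order. On the position of the saddle point, the blind forecast that the transition state would be early holds: the saddle point is early.

Then the energies. Between the two sides the calculation finds a -48.3 kcal/mol reaction energy. For the way back there is a reverse barrier of 73.6 kcal/mol above the product. The opening itself has a barrier above the reactant that comes to 25.3 kcal/mol; the blind forecast of 20.0 kcal/mol for the barrier came out 5.3 kcal/mol too low.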